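I begin with what the forecaster had in front of it. It had the structures, the bonds that change, the level and the medium. It had no number from the calculation. The step as drawn is `[C-:5]#[O+:9].C[N:4](N)[C:2](=O)O>>C[N:4](N)[C:5](=[O:9])[C:2](=O)O`. Partner A is `[C-:5]#[O+:9]`, which bears C5 and O9, and partner B is `C[N:4](N)[C:2](=O)O`, which bears C2 and N4.

I read the drawing. C2 carries a doubly bonded oxygen, a hydroxyl group and N4. N4 carries a methyl group and an amino group. On the right, C5 stands between N4 and C2 and keeps O9. C2-C5 forms, N4-C5 forms and N4-C2 breaks. C5-O9 is drawn triple on the left and double on the right. That is the bookkeeping, and I commit to it.

Now the forecast. The forecaster pictured one concerted motion in which C5 would push into N4-C2. It expected a three-membered arrangement of N4, C2 and C5 at the transition state. C5 should use its lone pair toward C2 and its empty orbital toward the nitrogen lone pair. The forecaster reasoned that N4-C2 would lose the donation from the nitrogen lone pair into the carbonyl as it stretched. The forecaster thought that the methyl and amino groups would help N4 migrate onto C5. It judged that C2 would be a poor target for a nucleophile as weak as carbon monoxide. The forecaster reasoned that the hydroxyl group on C2 would dampen that carbon further. The product should offer no strong driving force. The forecaster concluded that the three-membered ring and the lost donation would govern the barrier. The forecaster expected a late transition state. N4-C2 should be stretched by then, and N4-C5 should already be short. C2-C5 should stay somewhat longer than a single bond. The forecaster also guessed one figure for the barrier and one length for each forming bond.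

I turn to the calculation. A note before any number: energies are given in electronic energy at ωB97M-V/def2-TZVP//B3LYP-D3(BJ)/def2-SVP in the gas phase, unless something else is named, and a barrier is counted from the separated molecules.

How high is the climb? I start with a barrier of 55.8 kcal/mol in electronic energy above the separated molecules at B3LYP-D3(BJ)/def2-SVP in the gas phase. How is that cost shared between the partners? The electronic distortion energy of partner A at B3LYP-D3(BJ)/def2-SVP in the gas phase, 1.3 kcal/mol, is smaller than that of partner B, 38.4 kcal/mol. I write out the whole split. The 1.3 kcal/mol of electronic energy to distort partner A, the 38.4 kcal/mol of electronic energy to distort partner B and the electronic interaction energy of 16.1 kcal/mol between them add up to the barrier of 55.8 kcal/mol in electronic energy above the separated molecules at B3LYP-D3(BJ)/def2-SVP in the gas phase. The value I carry forward is a barrier of 63.6 kcal/mol in electronic energy above the separated molecules at ωB97M-V/def2-TZVP//B3LYP-D3(BJ)/def2-SVP in the gas phase. The blind forecast of 52.0 kcal/mol for the barrier in electronic energy above the separated molecules at ωB97M-V/def2-TZVP//B3LYP-D3(BJ)/def2-SVP in the gas phase lies 11.6 kcal/mol under the calculated value.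

What does each bond look like? I go one at a time, and C2-C5 is my starting point. The optimised structures have C2-C5 at 1.54 Å at the product end of the path and C2-C5 at 1.56 Å at the transition state. The forecast of 1.95 Å for C2-C5 is 0.39 Å longer than the calculated value.

The other forming bond is my next question. The calculation has N4-C5 at 1.36 Å at the product end of the path and N4-C5 at 1.81 Å at the transition state. The forecast of 1.80 Å for N4-C5 is 0.01 Å shorter than the calculated value and counts as a hit.

That leaves the breaking bond. Here I find N4-C2 at 1.37 Å at the reactant end of the path and N4-C2 at 1.61 Å at the transition state.

Lengths alone leave one question open: how far has each bond come? The charges are IAO charges and the bond orders are of Wiberg's kind, in the IAO basis, at B3LYP-D3(BJ)/def2-SVP. I note a C2-C5 bond order of 0.77 at the transition state, an N4-C5 bond order of 0.52 and an N4-C2 bond order of 0.65. The carbon-oxygen bond of partner A shows a C5-O9 bond order of 2.12. Does charge move on the carbon of partner A? I note 0.16 e on C5 at the reactant end of the path and 0.35 e on C5 at the transition state. The other carbon has 0.55 e on C2 at the reactant end of the path and 0.51 e on C2 at the transition state.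

Now progress, bond by bond. C2-C5 stands at 88% of its change in bond order. N4-C5 stands at 42% of its change in bond order, and N4-C2 stands at 44% of its change in bond order. At the transition state, N4-C5 is less advanced than C2-C5. The calculation also yields a synchronicity of 0.74 at the transition state. The three forming and breaking bonds have made 58% of their change in bond order on average at the transition state. The blind forecast that the transition state would be late does not hold: this is a central transition state.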